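`CC[C:6](=[O:1])/[C:9](C(F)F)=[C:3](/C)[O:4][C:2](C)=O`

Carbon C9 carries a difluoromethyl group and stands between C6 and C3 in the reaction `CC[C:6](=[O:1])/[C:9](C(F)F)=[C:3](/C)[O:4][C:2](C)=O>>CC/[C:6]([O:1][C:2](C)=O)=[C:9](\C(F)F)[C:3](C)=[O:4]`. The step drawn here, read from left to right, is a 1,5-shift of an acyl group between the two oxygens of an enol ester of a 1,3-dicarbonyl compound.

In the reactant, C6 is a ketone carbon: it bears an ethyl group, is double-bonded to O1 and is singly bonded to C9. C9 is joined to C3 by a carbon-carbon double bond. C3 bears a methyl group and the ester oxygen O4. O4 is bonded in turn to C2, the carbonyl carbon of an acetyl group. The acyl group of the step is this acetyl group, and C2 retains its methyl group and its doubly bonded oxygen on both sides of the reaction. The two fluorine atoms are bonded to the carbon attached to C9, so neither stands on a reacting atom. O1 and O4 are the ends of the five-atom chain O1, C6, C9, C3, O4, and the two ends of that chain carry different alkyl groups: ethyl on C6, methyl on C3. The reactant and the product are isomers.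

At C2, O4-C2 breaks and O1-C2 forms as a new bond. Along the chain, in the same step, O1-C6 drops to a single bond, C6-C9 rises to a double bond, C9-C3 drops to a single bond and C3-O4 rises to a double bond. In the product `CC/[C:6]([O:1][C:2](C)=O)=[C:9](/[C:3](C)=[O:4])C(F)F`, O1 now carries the acetyl group, C6 is an enol ester carbon bearing the ethyl group and O1, and C3 is a ketone carbon bearing the methyl group and O4. C9 is now double-bonded to C6.

Electronic energies in the gas phase, barriers from the reactant at its lowest located minimum; both levels on geometries from B3LYP-D3(BJ)/def2-SVP. The barrier of this step: 15.3 kcal/mol at M06-2X/def2-TZVP; 13.1 kcal/mol at ωB97M-V/def2-TZVP; the move, -2.2 kcal/mol. Over 160 steps of the class, computed alike, that change has a median of -2.1 kcal/mol; its middle eight tenths run from -2.6 kcal/mol to -1.7 kcal/mol: this step lies inside that span. What to allow for on a next step of this class computed alike: 0.5 kcal/mol around the barrier at M06-2X/def2-TZVP with the class's median added, as in eight of ten or more of these steps. Held against this step: the sum, 13.2 kcal/mol, lies 0.1 kcal/mol from the barrier at ωB97M-V/def2-TZVP, 13.1 kcal/mol: inside the allowance.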